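What can be read off the drawings before any number is asked for? The methyl member is `C[CH2:2][N:5](C)C[C:1](C)=[O:6]`, the hydroxy member `C[CH2:2][N:5](C)C[C:1](=[O:6])O`. In each, a tertiary amine nitrogen N5 carries a methyl group, an ethyl group bound through C2, and a methylene group that joins it to the carbonyl carbon C1. C1 is doubly bonded to O6. The one group that varies sits directly on C1, an atom that receives a new bond.

Which bonds have to change? The labelled reaction of the methyl member is `C[C:1](C[N:5](C)[CH2:2]C)=[O:6]>>C[C:1]1([O:6][CH2:2]C)C[N:5]1C`. N5-C1 forms and gives a three-membered ring in the product. C2-O6 forms, C2-N5 breaks, and C1-O6 drops to a single bond. The hydroxy member has the same list, and its product is `CCO[C@]1(O)CN1C`.

What would one think from the structures alone? The forecaster reasoned that a hydroxy group on C1 shares its lone pair with the carbonyl group and should leave C1 a poorer target for N5. It thought that a methyl group would give much less to the carbonyl group, so that the double bond of the ketone should be cheaper to disturb. The forecaster expected the hydroxy member to give up this sharing at the saddle point, and it expected the methyl member to have the lower barrier by a few units.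

Under which convention are the energies to be taken? Here the level is B3LYP-D3/TZVP in the gas phase and the energies are given in electronic energy, unless something else is named; a barrier is counted from the reactant as the data set optimised it on its own. The energies are the RGD1 data set's own, at B3LYP-D3/TZVP; the set assigned each saddle point to its reaction with a trained classifier and reports no path followed from any of them at a DFT level; bond orders and charges are ours, at B3LYP-D3(BJ)/def2-SVP on the data set's geometries. On which member lies below: the blind forecast that the methyl member would have the lower barrier holds: the barrier in electronic energy at B3LYP-D3/TZVP in the gas phase (above the reactant as the data set optimised it on its own) for the methyl member, 89.5 kcal/mol, is lower than that for the hydroxy member, 99.7 kcal/mol. As for the size of the separation, the blind forecast of 4.0 kcal/mol for the gap by which the methyl member would lie below the other, both barriers taken in electronic energy at B3LYP-D3/TZVP in the gas phase (above the reactant as the data set optimised it on its own), came out 6.2 kcal/mol too small. Put from one member to the other, the barrier in electronic energy at B3LYP-D3/TZVP in the gas phase (above the reactant as the data set optimised it on its own) of the hydroxy member lies 10.2 kcal/mol above that of the methyl member.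

What has to be known about the two saddle points? In each the reacting atoms form a ring of four atoms. For what comes next, charges are IAO charges and bond orders are Wiberg bond orders in the IAO basis, at B3LYP-D3(BJ)/def2-SVP on the data set's geometries. The varied group stands on C1, and the bond to ask about at once is N5-C1. In the methyl member, N5-C1 is further along than C2-O6 at the transition state of the methyl member, and at the transition state of the methyl member, C2-N5 is further along than C2-O6. In the hydroxy member, N5-C1 is further along than C2-O6 at the transition state of the hydroxy member, and at the transition state of the hydroxy member, C2-O6 is less advanced than C2-N5. Set side by side, the two members are about the same in the share of its change in bond order that N5-C1 has made, the share of its change in bond order that C2-O6 has made, the share of its change in bond order that C2-N5 has made, the charge on O6 and the charge on C2, all at the transition state.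

Where do the two differ, then? On the carbon that bears the varied group, the charge on C1 at the transition state of the methyl member, 0.35 e, is more negative than that at the transition state of the hydroxy member, 0.50 e. On its new partner, the charge on N5 at the transition state of the hydroxy member, -0.24 e, is more negative than that at the transition state of the methyl member, -0.20 e. As to the position of the saddle point, the transition state is late in both members. And for the product side, the reaction energy in electronic energy at B3LYP-D3/TZVP in the gas phase (between the molecules of the two sides, each as the data set optimised it on its own) for the hydroxy member, 42.9 kcal/mol, is higher than that for the methyl member, 28.1 kcal/mol.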